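You have the whole step in one line, so read it with me: `O(C)c1c(CNC(c2nc3ccn[c:8](c3cc2)[Cl:9])=O)cccc1.[O-:3][c:4]1ccccc1>>c1c(CNC(=O)c2nc3c(cc2)[c:8]([O:3][c:4]2ccccc2)ncc3)c(ccc1)OC.[Cl-:9]`. What sits on the reacting atoms? C8 belongs to a fused pair of six-membered rings, each of which holds one ring nitrogen. C8 carries Cl9 and has a ring nitrogen as its direct neighbour. O3 carries the negative charge and is bonded to C4 of a benzene ring. The other ring of the fused pair bears the carboxamide group, whose nitrogen carries a methoxy-substituted benzyl group. The step is an attack of an anionic nucleophile on a halogen-bearing aromatic carbon. Which bonds change as drawn? C8-O3 forms and C8-Cl9 breaks. Cl9 appears on the product side as chloride.

What would you expect from these structures alone? The forecaster reasoned that the ring nitrogen beside C8 would stabilise the negative charge on addition. It reasoned that the second ring and the carboxamide group would spread that charge further, but it was mistaken about the carboxamide, which sits on a ring carbon that the charge does not reach by resonance. The bare anion was expected to bind strongly to the amide hydrogen. That binding would have to be partly given up at the saddle point. The forecaster concluded that the addition would be easy but that the loss of binding would raise the barrier. And the geometry? The forecaster reasoned that phenoxide was somewhat more basic than chloride. It expected a transition state near the middle, slightly on the adduct side. The forming bond should be stretched well beyond its final length, and the breaking bond should be extended from its length in the reactant.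

Now the transition state. How long are the two bonds? The optimised structure has lengths of 1.88 Å for C8-O3 and 1.79 Å for C8-Cl9 in the transition structure. Beside it you can set C8-Cl9 at 1.75 Å in the path's first minimum and C8-O3 at 1.35 Å at the path's product end. On the forming bond, the blind forecast of 1.87 Å for C8-O3 in the transition structure ended up 0.01 Å too short. The guess of 2.00 Å for C8-Cl9 turned out 0.21 Å too long.

GFN2-xTB provided charges and Wiberg bond orders. What about the bond orders, then? The computation returns a bond order of 0.41 for C8-O3 at the transition state, a bond order of 0.90 for C8-Cl9 and a bond order of 1.21 for C4-O3. Which partner gives electrons? The phenoxide has given up charge at the transition state, and the substrate has taken up charge at the saddle point.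

How high is the barrier? OrbMol v2 (a neural network potential) provided both geometries and energies. Values are gas-phase electronic energy, measured from the complex of the two partners, if nothing else is said. Here you get a 7.9 kcal/mol barrier. The blind forecast of 14.0 kcal/mol for the barrier proved 6.1 kcal/mol too high. And where does the step finish? It comes with a -19.8 kcal/mol reaction energy between the two end minima, the products staying together as one complex. The path started from a single initial conformer. The potential approximates ωB97M-V/def2-TZVPD. The energy of the saddle point was lowered by three tenths of a kcal/mol, to match DFT on like steps.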